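Exam question: how high is the barrier of the step `C[C:9]#[CH:3].c1ccc2c(c1)O[BH:8]O2>>C[C:9](=[CH2:3])[B:8]1Oc2ccccc2O1`, and on what does that number depend?

Start with the structures. The alkyne carbon C9 bears the methyl group and is triply bonded to C3, which bears one hydrogen. In the borane, the two oxygen atoms on boron belong to a five-membered ring fused to a benzene ring. B8 carries H8 and these two oxygen atoms. Two bonds form, C9-B8 and C3-H8, and B8-H8 breaks. The drawn product has a double bond between C3 and C9, with boron on the carbon that bears the methyl group.

As drawn, from left to right, this step is a hydroboration of an alkyne by a free monomeric borane, boron and hydrogen adding to one side over four centres.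

Three questions are open. How high does the saddle point of this step lie? How does that number vary with the starting point of the count, the level of theory and the medium? Where does the step lead?

For the count, energies are given in electronic energy at ωB97M-V/def2-TZVP//B3LYP-D3(BJ)/def2-SVP in the gas phase and a barrier is counted from the separated molecules, unless something else is named. The calculation gives a barrier of 30.8 kcal/mol above the separated molecules, in electronic energy at ωB97M-V/def2-TZVP//B3LYP-D3(BJ)/def2-SVP in the gas phase.

The same saddle point also has a barrier of 35.5 kcal/mol above the complex of the two partners, in electronic energy at ωB97M-V/def2-TZVP//B3LYP-D3(BJ)/def2-SVP in the gas phase.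

How far apart do the two zeros lie at the level of the geometries? Counted from the complex of the two partners the barrier in electronic energy at B3LYP-D3(BJ)/def2-SVP in the gas phase is 5.8 kcal/mol higher than counted from the separated molecules. The depth of the complex is no sharp number here: in a double-zeta basis close partners borrow each other's basis functions, and that lowers both the complex and the transition state by a few kcal/mol against the separated molecules.

Now the level of theory, with the geometries left as they are. What does each method give? Set side by side, the barrier in electronic energy above the separated molecules in the gas phase, always with the saddle point and the minima on both sides as optimised at B3LYP-D3(BJ)/def2-SVP, comes to 27.6 kcal/mol at B3LYP-D3(BJ)/def2-SVP, 29.4 kcal/mol at M06-2X/6-31G(d), 25.9 kcal/mol at ωB97X-D/def2-SVP and 30.8 kcal/mol at ωB97M-V/def2-TZVP.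

Each shift can also be read against the level of the geometries. With B3LYP-D3(BJ)/def2-SVP as the reference, M06-2X/6-31G(d)//B3LYP-D3(BJ)/def2-SVP gives a barrier, counted from the separated molecules, that is 1.8 kcal/mol higher, in electronic energy in the gas phase. In the same comparison, with B3LYP-D3(BJ)/def2-SVP as the reference, ωB97X-D/def2-SVP//B3LYP-D3(BJ)/def2-SVP gives a barrier, counted from the separated molecules, that is 1.7 kcal/mol lower, in electronic energy in the gas phase.

What does a continuum medium do to the barrier? At B3LYP-D3(BJ)/def2-SVP, in electronic energy, a conductor-like polarizable continuum model of acetonitrile in place of the gas phase lowers the barrier, counted from the separated molecules, by 2.4 kcal/mol, and at B3LYP-D3(BJ)/def2-SVP, in electronic energy, the SMD (solvation model based on density) continuum model of acetonitrile in place of the gas phase lowers the barrier, counted from the separated molecules, by 2.6 kcal/mol. At B3LYP-D3(BJ)/def2-SVP, in electronic energy, a conductor-like polarizable continuum model of toluene in place of the gas phase lowers the barrier, counted from the separated molecules, by 1.3 kcal/mol, and at B3LYP-D3(BJ)/def2-SVP, in electronic energy, the SMD (solvation model based on density) continuum model of toluene in place of the gas phase lowers the barrier, counted from the separated molecules, by 1.3 kcal/mol.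

Last comes the end of the path, the alkenyl borane `C=C(C)B1Oc2ccccc2O1`. The step has a reaction energy of -45.4 kcal/mol between the minima at the two ends of the path, in electronic energy at B3LYP-D3(BJ)/def2-SVP in the gas phase. It also has a reaction energy of -42.7 kcal/mol between the minima at the two ends of the path, in electronic energy at ωB97M-V/def2-TZVP//B3LYP-D3(BJ)/def2-SVP in the gas phase.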